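`CO[C:8]1=[N:9][C@@H:4](c2ccncc2)[CH2:6]1>>CO[C:8](/[N:9]=[CH:4]\c1ccncc1)=[CH2:6]`

`CO[C:8]1=[N:9][C@H:4](C(=O)N(C)C)[CH2:6]1>>CO[C:8](/[N:9]=[CH:4]\C(=O)N(C)C)=[CH2:6]`

Taken from left to right as drawn, the one reaction is a four-electron ring opening of a 1-azetine and so is the other.

Same in the 4-pyridyl member and the dimethylcarbamoyl member: the left-hand side is a four-membered ring holding one nitrogen and three carbons, with a methoxy group on one of the carbons. Going round the ring: C8 carries the methoxy group and a double bond to N9, N9 is bonded to C4, C4 to the methylene carbon C6, and C6 back to C8. The right-hand side is an open chain: C6 is now a methylene end on C8, and the chain runs on through N9 to C4. Bond changes, the same for both members: C6-C4 breaks, so the ring is gone. C6-C8 rises to a double bond, N9-C4 rises to a double bond, and C8-N9 drops to a single bond.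

Now the one group that differs. It sits directly on C4, an atom whose bonds change, on both sides of the arrow. In the 4-pyridyl member it is a pyridine ring, bonded to C4 through the ring carbon opposite its nitrogen. In the dimethylcarbamoyl member it is an amide group, bonded to C4 through its carbonyl carbon, with two methyl groups on the amide nitrogen.

Reactants and products keep the structures optimised at B3LYP-D3(BJ)/def2-SVP, at whichever level their energy is computed; gas phase and electronic energy are common to the four reaction energies; a reaction energy is, for both members, the difference between the reactant and the product, each at its lowest located minimum, left-hand side subtracted from right-hand side; reaction energies are ranked with their signs, the more negative being the lower, and not ranked at 1.0 kcal/mol or less apart.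

For the reaction energy at M06-2X/def2-TZVP the calculation returns 7.5 kcal/mol for the 4-pyridyl member and 9.1 kcal/mol for the dimethylcarbamoyl member; the two differ by 1.6 kcal/mol, with the 4-pyridyl member the lower.

Taken at ωB97M-V/def2-TZVP, the reaction energy is 9.7 kcal/mol in the 4-pyridyl member's case and 10.7 kcal/mol in the dimethylcarbamoyl member's: too close to call, the difference being 1.0 kcal/mol.

On paper, the dimethylcarbamoyl member's reaction forwards and the 4-pyridyl member's backwards add up to an exchange, whose energy is the dimethylcarbamoyl member's reaction energy less the 4-pyridyl member's.

Between M06-2X/def2-TZVP and ωB97M-V/def2-TZVP the shifts in reaction energy are +2.2 kcal/mol for the 4-pyridyl member, +1.6 kcal/mol for the dimethylcarbamoyl member; that takes the difference from +1.6 kcal/mol to +1.0 kcal/mol: a change of 0.6 kcal/mol.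

In this class, where 399 pairs of 336 reactions are counted, this change of level shifts a reaction energy by 2.1 kcal/mol and the difference within a pair by 0.2 kcal/mol, median sizes; in eight pairs out of ten the difference changes by at most 0.6 kcal/mol; of 296 pairs with a lower member at M06-2X/def2-TZVP, that member is still the lower at ωB97M-V/def2-TZVP in 273, the other one in none, and the call is too close in 23; that count includes this pair.

In the case of one more pair from this class, the difference at ωB97M-V/def2-TZVP can be put equal to the one at M06-2X/def2-TZVP, a rule that is off by 0.6 kcal/mol or less eight times out of ten; of the 296 ranked pairs the ranking survives in 273; single reaction energies are shifted at least twice as much, 2.1 kcal/mol against 0.2 kcal/mol in the median; the accuracy of either level is not what these counts test.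

The rule, applied to this pair, misses by 0.6 kcal/mol, within the 0.6 kcal/mol allowed; and a ranking is possible at M06-2X/def2-TZVP (the 4-pyridyl member lower) but not at ωB97M-V/def2-TZVP.

How often such an estimate holds was counted on some computed cases of the class; for further cases it may hold less often.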